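The phenyl member: `c1ccc([C:9]([O:7][CH2:8][CH:6]=[CH2:3])=[S:4])cc1>>c1ccc([C:9](=[O:7])[S:4][CH2:3][CH:6]=[CH2:8])cc1`. The isopropyl member: `CC(C)[C:9]([O:7][CH2:8][CH:6]=[CH2:3])=[S:4]>>CC(C)[C:9](=[O:7])[S:4][CH2:3][CH:6]=[CH2:8]`. Read from left to right, both reactions drawn here are of one class: each is a [3,3] rearrangement of an O-allylic thiono compound to the S-allylic thiolo compound, drawn as one step.

In both reactions the same six atoms react: S4, C9, O7, C8, C6 and C3. C9 is a thiocarbonyl carbon, double-bonded to S4 and single-bonded to O7. O7 carries an allyl chain, in which the methylene carbon C8 is joined to C6, and C6 is double-bonded to the terminal carbon C3. The new bond S4-C3 forms and O7-C8 breaks. In the same step C9-O7 rises to a double bond, S4-C9 drops to a single bond, C8-C6 rises to a double bond and C6-C3 drops to a single bond. The one group that is changed sits directly on C9: a phenyl ring, bound through one of its ring carbons, in the phenyl member, and an isopropyl group, bound through its methine carbon, in the isopropyl member. C9 is itself a reacting atom; it stays bonded to both S4 and O7, and its bond to the group stays intact. Each product is a thiolo compound: C9 is a carbonyl carbon double-bonded to O7, and S4 carries the allyl chain through C3, with C8 as its terminal methylene carbon.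

A barrier means, for both members, the height above the reactant at its lowest located minimum; all barriers here are electronic energies in the gas phase; at 1.0 kcal/mol or less a gap counts as too close to call; the energies at both levels rest on the geometries optimised at B3LYP-D3(BJ)/def2-SVP. At B3LYP/def2-SVP the calculation gives 30.3 kcal/mol for the phenyl member and 29.2 kcal/mol for the isopropyl member, a gap of 1.1 kcal/mol with the isopropyl member as the lower. The phenyl member comes to a barrier of 27.9 kcal/mol at B3LYP-D3(BJ)/def2-SVP, the isopropyl member to one of 27.6 kcal/mol: the two lie 0.3 kcal/mol apart, too close to call. The barriers move by -2.4 kcal/mol for the phenyl member and by -1.6 kcal/mol for the isopropyl member between B3LYP/def2-SVP and B3LYP-D3(BJ)/def2-SVP; the isopropyl member's barrier less the phenyl member's makes a gap of -1.1 kcal/mol before the change and of -0.3 kcal/mol after, a move of 0.8 kcal/mol. Among 143 counted pairs that 121 reactions of the class form, a gap moves by 0.8 kcal/mol in the median where a barrier moves by 2.5 kcal/mol (sizes alone), and by 1.6 kcal/mol or less in eight pairs of ten; the order that is called at B3LYP/def2-SVP, in 77 pairs, stands at B3LYP-D3(BJ)/def2-SVP in 55, is turned round in 3 and is too close to call in 19; this pair is among those counted. When a further pair of the class is taken up, the gap at B3LYP-D3(BJ)/def2-SVP is usually found within 1.6 kcal/mol of the gap at B3LYP/def2-SVP; a single barrier is another matter: its median move, 2.5 kcal/mol, is at least twice the gap's, 0.8 kcal/mol; these numbers are on the change of level alone, not on how true either level is. This pair's gap moves by 0.8 kcal/mol, within the allowance of 1.6 kcal/mol; the isopropyl member has the lower barrier at B3LYP/def2-SVP; at B3LYP-D3(BJ)/def2-SVP the two are too close to call.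

How often such an estimate holds was counted on some computed cases of the class; for further cases it may hold less often.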